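Look at the reacting atoms in this reaction and at the groups that sit on them: `c1coc([C:8](/[CH:9]=[CH:7]\[CH:10]=[CH2:1])=[C:4]=[O:5])n1>>c1coc([C:8]2=[CH:9][CH:7]=[CH:10][CH2:1][C:4]2=[O:5])n1`. The step drawn here, read from left to right, is a six-electron ring closure of a dienylketene to a cyclohexa-2,4-dienone.

What do you see at C8? It has a double bond to C4, a single bond to C9 and a single bond to an oxazole ring, attached through the ring carbon that lies between that ring's nitrogen and its oxygen. C4 has a double bond to O5, and the atoms C8, C4 and O5 make up the ketene. C4 bears no hydrogen. And the rest of the chain? C9 is double-bonded to C7, C7 is single-bonded to C10, and C10 is double-bonded to C1. C9, C7 and C10 bear one hydrogen each, and C1 is a methylene end with two. The double bond between C9 and C7 is drawn cis, with C8 and C10 on the same side of it. The oxazole ring stands on C8 and on none of the other reacting atoms.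

Which bond is new? C4-C1 forms, joining the ketene carbon to the methylene end, and no bond breaks. What happens to the bonds already there? C8-C9 rises to a double bond, and C7-C10 rises to a double bond. C4-C8 drops to a single bond, C9-C7 drops to a single bond, and C10-C1 drops to a single bond. C4-O5 is drawn as a double bond on both sides of the arrow. No hydrogen changes its atom.

The product, `[O:5]=[C:4]1[CH2:1][CH:10]=[CH:7][CH:9]=[C:8]1c1ncco1`, is a six-membered carbon ring with C4 as its ketone carbon, C1 as its methylene and the oxazole ring on C8.

Both barriers count from the reactant at its lowest located minimum, at B3LYP-D3(BJ)/def2-SVP, with geometries and harmonic frequencies of that level, as an ideal gas at 298.15 K and 1 atm; in this class one molecule passes through the saddle point. A Gibbs free energy of activation adds to the electronic barrier the changes in zero-point energy, thermal enthalpy and, times minus the temperature, entropy. A correction of +1.5 kcal/mol leads from 9.0 kcal/mol in electronic energy to 10.5 kcal/mol in free energy. By itself the entropy term is +2.5 kcal/mol: on one molecule's way to the saddle point, translation and nearly all rotation stay as they were. Over 66 counted reactions of the class: a median of +1.3 kcal/mol, +0.7 kcal/mol to +2.1 kcal/mol for four in five; here it lies inside that range. Adding 1.3 kcal/mol to the electronic barrier of each of these reactions gave the one in free energy to within 0.8 kcal/mol in at least four cases in five: the margin to keep. Here: 9.0 kcal/mol plus 1.3 kcal/mol makes 10.3 kcal/mol, against 10.5 kcal/mol computed: 0.2 kcal/mol apart, inside the margin.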